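`c1coc([C@H:1]2[C@H:5]3[CH:11]=[CH:6][C@H:4]([CH:10]=[CH:7]3)[CH2:8]2)n1`

Notes for later, one step, read from the drawing. The oxazole ring hangs on C1 through its carbon between oxygen and nitrogen. C1 carries one hydrogen and is bonded to the bridgehead C5. Next to it sits C8, a bare methylene, which is bonded to the other bridgehead, C4. So the oxazole is on one end of a saturated two-carbon bridge. Two unsaturated bridges span the same bridgeheads: C5 reaches C4 through C11 and C6, and also through C7 and C10.

The step as drawn: `c1coc([C@H:1]2[C@H:5]3[CH:11]=[CH:6][C@H:4]([CH:10]=[CH:7]3)[CH2:8]2)n1>>[cH:6]1[cH:11][cH:5][cH:7][cH:10][cH:4]1.c1coc([CH:1]=[CH2:8])n1`.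

The step drawn here, read from left to right, is a retro-Diels-Alder loss of an alkene from a bicyclooctadiene to an arene.

C5-C1 and C4-C8 break, and C8-C1 rises to a double bond, so the saturated bridge leaves as the vinyl oxazole. The rest of the cage ends up as benzene.

The forecaster reasoned that forming benzene would pull this step along. It expected a substantial thermal step all the same, since two sigma bonds should stretch before the benzene stabilization would be felt. The forecaster also expected a clearly exothermic reaction, since two new pi bonds should more than pay for two lost sigma bonds. It thought one of these would be aromatic and the other conjugated with the oxazole ring.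

Height of the climb comes first. Unless something else is named, an energy here is an electronic energy at ωB97M-V/def2-TZVP on geometries from B3LYP-D3(BJ)/def2-SVP in the gas phase, and a barrier is counted from the reactant at its lowest located minimum. The saddle point stands at a barrier in electronic energy above the reactant at its lowest located minimum at ωB97M-V/def2-TZVP//B3LYP-D3(BJ)/def2-SVP in the gas phase that comes to 31.7 kcal/mol.

The blind forecast of 33.0 kcal/mol for the barrier in electronic energy above the reactant at its lowest located minimum at ωB97M-V/def2-TZVP//B3LYP-D3(BJ)/def2-SVP in the gas phase lies 1.3 kcal/mol over the calculated value and counts as a hit.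

Now up the ladder of energy kinds, one rung at a time. With zero-point energy included, the step shows a barrier in electronic energy with zero-point energy above the reactant at its lowest located minimum at ωB97M-V/def2-TZVP//B3LYP-D3(BJ)/def2-SVP in the gas phase that comes to 29.3 kcal/mol. Enthalpy comes next, with a barrier in enthalpy above the reactant at its lowest located minimum at ωB97M-V/def2-TZVP//B3LYP-D3(BJ)/def2-SVP in the gas phase that comes to 29.7 kcal/mol. The harmonic treatment of free energy brings a barrier in free energy (harmonic, 1 atm) above the reactant at its lowest located minimum at ωB97M-V/def2-TZVP//B3LYP-D3(BJ)/def2-SVP in the gas phase that comes to 29.2 kcal/mol.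

Low modes after Grimme, so I remember it: each vibration's entropy is placed between that of a harmonic oscillator and that of a free rotor, the softer the vibration the closer to the rotor, while zero-point energy and enthalpy stay harmonic. That treatment yields a barrier in free energy (low modes after Grimme, 1 atm) above the reactant at its lowest located minimum at ωB97M-V/def2-TZVP//B3LYP-D3(BJ)/def2-SVP in the gas phase that comes to 29.0 kcal/mol. Changing the standard state as well leaves a barrier in free energy (low modes after Grimme, 1 M) above the reactant at its lowest located minimum at ωB97M-V/def2-TZVP//B3LYP-D3(BJ)/def2-SVP in the gas phase that comes to 29.0 kcal/mol.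

Last, where the step leads. The path ends with a -7.5 kcal/mol reaction energy in electronic energy between the minima at the two ends of the path at ωB97M-V/def2-TZVP//B3LYP-D3(BJ)/def2-SVP in the gas phase. Its two ends also carry a -14.5 kcal/mol reaction energy in electronic energy between the minima at the two ends of the path at B3LYP-D3(BJ)/def2-SVP in the gas phase. The fragments show a -2.1 kcal/mol reaction energy in electronic energy between the separate, relaxed molecules of the two sides at ωB97M-V/def2-TZVP//B3LYP-D3(BJ)/def2-SVP in the gas phase.

The blind forecast of -25.0 kcal/mol for the reaction energy in electronic energy between the separate, relaxed molecules of the two sides at ωB97M-V/def2-TZVP//B3LYP-D3(BJ)/def2-SVP in the gas phase lies 22.9 kcal/mol under the calculated value.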